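Which of the two new bonds forms first when these two molecules join, and what does the step cost?

Begin with the groups on the atoms that react, in `CCC(=O)/[CH:7]=[S+:8]/[O-:3].CS[CH:6]=[CH2:4]>>CCC(=O)[C@H:7]1[S:8][O:3][C@H:6](SC)[CH2:4]1`. On the left, C7 carries one hydrogen and a carbonyl group with an ethyl chain, and it is doubly bonded to S8. S8 carries a formal positive charge and is bonded to O3, which carries a formal negative charge. In the other molecule, C6 bears the methylthio group and C4 is a bare methylene end. The step drawn here, read from left to right, is a 1,3-dipolar cycloaddition of a sulfine (a thiocarbonyl oxide) to an alkene. This sulfine has two forms, and this step starts from the one with the larger group on carbon across from the oxygen; its barrier and reaction energy count from that form alone. Partner A is `CCC(=O)/[CH:7]=[S+:8]/[O-:3]`, which bears O3, C7 and S8, and partner B is `[CH2:4]=[CH:6]SC`, which bears C4 and C6.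

The product is a five-membered ring in which S8 and O3 sit side by side. Two bonds have to form, C7-C4 and O3-C6, while C7-S8 and C4-C6 each drop to a single bond. That leaves several open questions. Does all this pass through an intermediate? Which end of partner B bonds first? Which partner gives up electrons?

Take the intermediate first. Along the path the bonds change in one stage. The transition state on this path is the exo one, with the methylthio group as the reference group. Its structure has lengths of 2.02 Å for C7-C4 and 2.49 Å for O3-C6 at the transition state, against C7-C4 at 1.55 Å at the product end of the path and O3-C6 at 1.41 Å.

How far has each new bond come? The charges are IAO charges and the bond orders are of Wiberg's kind, in the IAO basis, at B3LYP-D3(BJ)/def2-SVP. In these terms, C7-C4 has covered 49% of the way to its product bond order at the transition state, while O3-C6 has covered 22% of the way to its product bond order. Along the path C7-C4 changes before O3-C6. The motion across the saddle point has a single imaginary frequency of 424i cm-1, and C7-C4 makes up 90% of the stretching of the two forming bonds in the imaginary mode. Where does this point lie between the two ends? This is an early transition state.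

Now the electrons: which way does charge flow between the two molecules? Partner B has given up 0.24 e of charge at the transition state.

Next comes the cost of bending each molecule into its transition-state shape, and what the new contacts pay back. Energies are given in free energy (harmonic, 1 atm) at ωB97M-V/def2-TZVP//B3LYP-D3(BJ)/def2-SVP in the gas phase and a barrier is counted from the separated molecules, unless something else is named. The electronic distortion energy of partner B at B3LYP-D3(BJ)/def2-SVP in the gas phase, 7.3 kcal/mol, is smaller than that of partner A, 14.7 kcal/mol. The 14.7 kcal/mol of electronic energy to distort partner A, the 7.3 kcal/mol of electronic energy to distort partner B and the electronic interaction energy of -19.6 kcal/mol between them add up to the barrier of 2.4 kcal/mol in electronic energy above the separated molecules at B3LYP-D3(BJ)/def2-SVP in the gas phase.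

How high is the barrier once free energy is counted? The calculation gives a 27.7 kcal/mol barrier in free energy (harmonic, 1 atm) above the separated molecules at ωB97M-V/def2-TZVP//B3LYP-D3(BJ)/def2-SVP in the gas phase.

And where does the step end? The computed path closes the ring with a -21.0 kcal/mol reaction energy in free energy (harmonic, 1 atm) between the separate, relaxed molecules of the two sides at ωB97M-V/def2-TZVP//B3LYP-D3(BJ)/def2-SVP in the gas phase.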